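Look at the two molecules with me. On seeing them, the forecaster thought of a three-atom unit adding across a ring double bond in one go. Let us fix the names: partner A is `C=C[C:7]#[N+:2][O-:9]`, which bears N2, C7 and O9, and partner B is `C[C:4]1=[CH:8]CCCC1=O`, which bears C4 and C8. As drawn, C7-C8 forms and O9-C4 forms, and the product `C=CC1=NO[C@@]2(C)C(=O)CCC[C@@H]12` carries a new five-membered ring fused to the six-membered ketone ring.

How did the forecaster get to the lengths? The forecaster reasoned that C8 is the end of the double bond made electrophilic by the carbonyl group and that it carries only a hydrogen. It reasoned that C4 bears the methyl group and becomes quaternary, and it mistook the oxygen end, which in a nitrile oxide is the more nucleophilic end, for the weaker nucleophile toward this partner. The carbon-oxygen bond was therefore expected to trail the carbon-carbon bond at the saddle point.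

What about the height of the climb? The forecaster argued that two molecules would give up their freedom of motion on joining, and that the linear three-atom unit would have to bend while the alkene carbons pyramidalise. It thought that the vinyl group and the carbonyl group would give a reasonable orbital match, but that the trisubstituted cyclic alkene would add to the cost.

And the place of the saddle point on the path? The forecaster judged that both new bonds would still be long, yet that the three-atom unit would already be substantially bent. The forecaster concluded that the saddle point would be central.

Now to the calculation, geometry before anything else. The optimised saddle point has C7-C8 at 2.14 Å at the transition state. On that carbon-carbon distance, the forecast of 2.15 Å for C7-C8 is 0.01 Å longer than the calculated value and counts as a hit. What does the other new bond look like? You find O9-C4 at 2.42 Å. The forecast of 2.45 Å for O9-C4 is 0.03 Å longer than the calculated value and counts as a hit.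

Next you need an energy, and you need to know what kind: energies are given in free energy (low modes after Grimme, 1 M) at ωB97M-V/def2-TZVP//B3LYP-D3(BJ)/def2-SVP in the gas phase, unless something else is named, and a barrier is counted from the separated molecules. What does it cost to shape the two molecules for the encounter? The bookkeeping is this: the 19.1 kcal/mol of electronic energy to distort partner A, the 5.9 kcal/mol of electronic energy to distort partner B and the electronic interaction energy of -16.3 kcal/mol between them add up to the barrier of 8.7 kcal/mol in electronic energy above the separated molecules at B3LYP-D3(BJ)/def2-SVP in the gas phase. The free energy is what the barrier question was about, and the computed structures yield a barrier in free energy (low modes after Grimme, 1 M) above the separated molecules at ωB97M-V/def2-TZVP//B3LYP-D3(BJ)/def2-SVP in the gas phase that comes to 26.2 kcal/mol. For the height, then, the blind forecast of 24.0 kcal/mol for the barrier in free energy (low modes after Grimme, 1 M) above the separated molecules at ωB97M-V/def2-TZVP//B3LYP-D3(BJ)/def2-SVP in the gas phase lies 2.2 kcal/mol under the calculated value.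

How far have the bonds come at that point? A word on the measures: the charges are IAO charges and the bond orders are of Wiberg's kind, in the IAO basis, at B3LYP-D3(BJ)/def2-SVP. In these terms C7-C8 stands at 34% of its change in bond order at the transition state, and O9-C4 stands at 19% of its change in bond order. Averaged over the pair, the two forming bonds have made 26% of their change in bond order on average. As to where the saddle point sits, the blind forecast that the transition state would be central does not hold: the saddle point is early.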